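`CC(=O)[N:4]=[S@@:1](C1CC1)[CH2:2][C:3](C)=[CH2:5]`

An acetyl group sits on N4 and a cyclopropyl group on S1 in the step `CC(=O)[N:4]=[S@@:1](C1CC1)[CH2:2][C:3](C)=[CH2:5]>>CC(=O)[N:4]([CH2:5][C:3](C)=[CH2:2])[S:1]C1CC1`. The step drawn here, read from left to right, is a [2,3] rearrangement of an allyl sulfilimine to an N-allyl sulfenamide. The reactant `[CH2:5]=[C:3](C)[CH2:2][S@@:1](=[N:4]C(C)=O)C1CC1` has three neighbours on S1: N4 through a double bond, a carbon of the cyclopropyl group, and the methylene carbon C2; S1 is drawn with a defined configuration. C2 is joined to C3, which bears a methyl group and a double bond to the methylene end C5. In the product `[CH2:2]=[C:3](C)[CH2:5][N:4]([S:1]C1CC1)C(C)=O`, N4 carries the acetyl group, S1 and C5, while S1 has two neighbours, N4 and the cyclopropyl carbon, and is drawn with no configuration. The sulfur-nitrogen bond is drawn double in the reactant and single in the product. C5-N4 forms at the methylene end of the alkene, and C2-S1 breaks. C3-C2 rises to a double bond, and C5-C3 drops to a single bond. Each barrier stands above the reactant at its lowest located minimum; no structure was relaxed in a solvent model: each such model acts on the gas-phase geometries as they are; every barrier here is an electronic energy at B3LYP-D3(BJ)/def2-SVP. In a conductor-like polarizable continuum model of acetonitrile this step's barrier is 16.4 kcal/mol; in the SMD (solvation model based on density) continuum model of acetonitrile it is 15.7 kcal/mol: the change of model shifts the barrier by -0.7 kcal/mol. Among the steps counted for the class, 70 in all, a median shift of -0.7 kcal/mol is found, and a span of -0.8 kcal/mol to -0.4 kcal/mol for eight of ten; this step belongs to those counted and lies within that span. Turning to a further step of this class, its barrier in the conductor-like model of acetonitrile less 0.7 kcal/mol stands for the one in the SMD model of acetonitrile; the margin on that is 0.3 kcal/mol (so far does the span reach from its median); such a margin leaves each model's own error aside. Put to this step, the rule gives 16.4 kcal/mol less 0.7 kcal/mol, or 15.7 kcal/mol: to the tenth the barrier computed in the SMD model of acetonitrile; without the 0.7 kcal/mol of the rule the gap is 0.7 kcal/mol. On the same geometries the more reliable ωB97M-V/def2-TZVP puts this step's gas-phase barrier 11.6 kcal/mol higher than B3LYP-D3(BJ)/def2-SVP does.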